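In the reactant `C/C(C1CCC1)=[C:8]1/[CH2:5][C:6](=O)[O:1]1`, C8 belongs to a four-membered ring and carries, outside that ring, a double bond to a carbon bearing a methyl group and a cyclobutyl group. Its ring neighbours are C5, a methylene carbon, and O1, the ring oxygen, which links C8 to C6, the carbonyl carbon; C6 closes the ring by its bond to C5. The step as drawn is `C/C(C1CCC1)=[C:8]1/[CH2:5][C:6](=O)[O:1]1>>CC(C1CCC1)=[C:8]=[CH2:5].O=[C:6]=[O:1]`. As drawn, from left to right, this step is a loss of carbon dioxide from a 4-alkylidene beta-lactone to an allene. Two ring bonds break, C5-C6 and O1-C8, and the four-membered ring opens. C5-C8 rises to a double bond, and C8 now bears two double bonds, one to the methylene end C5 and one to the carbon with the methyl and cyclobutyl groups: the allene `C=C=C(C)C1CCC1`. C6-O1 rises to a double bond, and C6 now bears two double bonds to oxygen, in the separate molecule of carbon dioxide `O=C=O`. Geometries from B3LYP-D3(BJ)/def2-SVP; on them electronic energies in the gas phase, barriers from the reactant at its lowest located minimum. +3.7 kcal/mol: by so much this step's barrier moves from B3LYP-D3(BJ)/def2-SVP, 44.4 kcal/mol, to ωB97M-V/def2-TZVP, 48.1 kcal/mol. In its class, 60 steps computed alike, the same change comes to +3.9 kcal/mol in the median and to between +3.3 kcal/mol and +4.5 kcal/mol in eight of ten: this step lies inside that span. An estimate for a next step of the class computed alike: its barrier at B3LYP-D3(BJ)/def2-SVP and the class's median on top, 0.6 kcal/mol either way, for the barrier at ωB97M-V/def2-TZVP; eight of ten or more of the counted steps bear that out. This step's own barriers, 44.4 kcal/mol at B3LYP-D3(BJ)/def2-SVP and 48.1 kcal/mol at ωB97M-V/def2-TZVP, differ by 3.7 kcal/mol; the class's median added gives a sum of 48.3 kcal/mol, 0.2 kcal/mol away: within the allowance. This step belongs to the 60 steps counted.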